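A: Here is the structure: `S=C([C@]1(c2ccccn2)CCCS1)[N:5]1[CH2:2][CH2:7][N:3]([CH3:1])[CH2:4][CH2:6]1`. Walk me in from the pyridine ring.

B: The pyridine ring is bonded, through its carbon beside the ring nitrogen, to a saturated ring carbon. That carbon belongs to a ring of methylene groups closed by a sulfur atom, and the sulfur is bonded directly to it. The same carbon also holds a thiocarbonyl carbon, and this carbon is bonded to N5. With N5 we reach the part that moves.

A: Then name the motion.

B: No bond forms or breaks: this is a piperazine ring moving out of its chair. The ring runs C4-C6-N5-C2-C7-N3, with the thioamide on N5 and methyl group C1 on N3, across the ring from it.

A: What do we draw these answers from?

B: Both geometries and energies were obtained with OrbMol v2, a neural network potential.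

A: The drawing leaves the shapes open. Where does C1 stand at the start?

B: In the chair, C1 on N3 is equatorial.

A: And which shape does the ring reach at the end of this step?

B: A chair lies at the start and a twist-boat at the end.

A: How deeply does the ring fold along the way?

B: The total pucker of the ring moves from 0.58 Å through 0.59 Å at the saddle point to 0.74 Å.

A: Does N3, carrying C1, change its geometry during the motion?

B: The total of the bond angles around N3 goes from about 335° in the chair to 337° at the transition state and to about 335° in the twist-boat.

A: How far can we trust that method?

B: The potential imitates ωB97M-V in def2-TZVPD.

A: Now the energies. What does the climb cost?

B: The scale is gas-phase electronic energy, from the starting minimum. The path from the chair begins with a climb of 10.1 kcal/mol to the saddle point. The path was followed from a single starting conformer.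

A: Where does the step finish?

B: The step ends 5.7 kcal/mol above its start. The twist-boat sits behind a return barrier of 4.4 kcal/mol.

A: Which other paths did we follow for this ring?

B: Other ways out of this chair, and the other chair, were not computed.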